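The question: how high is the barrier for the transfer of two hydrogens from `N[CH:4](O)[CH:3](N)O` to `[CH2:8]=[CH:5]C`, and how far does that number differ from level to level?

In the drawn structures, C3 and C4 are neighbours, and each carries an amino group, a hydroxyl group and one hydrogen that leaves: H3 on C3, H4 on C4. In `[CH2:8]=[CH:5]C`, C5 carries the methyl group and C8 is the methylene end of the double bond. The C5-H3 and C8-H4 bonds form, and the H3-C3 and H4-C4 bonds break. C3-C4 rises to a double bond, and C5-C8 drops to a single bond. The products are `N/[C:4](O)=[C:3](\N)O` and `C[CH2:5][CH3:8]`. At the saddle point the reacting atoms form a ring of six atoms: C3, C4, H4, C8, C5 and H3.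

The saddle point and the minima on both sides were optimised at B3LYP-D3(BJ)/def2-SVP; M06-2X/def2-TZVP and ωB97M-V/def2-TZVP are single points on those geometries. How high is the barrier at the level of the optimisation? What does the reaction energy come to? What do the two single-point levels give?

The level is B3LYP-D3(BJ)/def2-SVP in the gas phase and the energies are given in electronic energy, unless something else is named; a barrier is counted from the separated molecules. The calculation arrives at a barrier of 47.2 kcal/mol in electronic energy above the separated molecules at B3LYP-D3(BJ)/def2-SVP in the gas phase. The step as a whole has a reaction energy in electronic energy between the separate, relaxed molecules of the two sides at B3LYP-D3(BJ)/def2-SVP in the gas phase that comes to -3.4 kcal/mol.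

Next comes M06-2X/def2-TZVP. This calculation yields a barrier of 59.2 kcal/mol in electronic energy above the separated molecules at M06-2X/def2-TZVP//B3LYP-D3(BJ)/def2-SVP in the gas phase. For the whole step it has a reaction energy in electronic energy between the separate, relaxed molecules of the two sides at M06-2X/def2-TZVP//B3LYP-D3(BJ)/def2-SVP in the gas phase that comes to -0.8 kcal/mol. Going from B3LYP-D3(BJ)/def2-SVP to M06-2X/def2-TZVP//B3LYP-D3(BJ)/def2-SVP, in electronic energy in the gas phase, raises the barrier, counted from the separated molecules, by 12.0 kcal/mol.

Then comes ωB97M-V/def2-TZVP. The saddle point now stands at a barrier of 58.7 kcal/mol in electronic energy above the separated molecules at ωB97M-V/def2-TZVP//B3LYP-D3(BJ)/def2-SVP in the gas phase. The step as a whole comes out with a reaction energy in electronic energy between the separate, relaxed molecules of the two sides at ωB97M-V/def2-TZVP//B3LYP-D3(BJ)/def2-SVP in the gas phase that comes to -0.4 kcal/mol. Going from B3LYP-D3(BJ)/def2-SVP to ωB97M-V/def2-TZVP//B3LYP-D3(BJ)/def2-SVP, in electronic energy in the gas phase, raises the barrier, counted from the separated molecules, by 11.5 kcal/mol.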